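In `CC(=O)[N-:3][N+:2](C)=[CH2:8].COC(=O)[CH:1]=[CH2:5]>>COC(=O)[C@@H:1]1[N:3](C(C)=O)[N:2](C)[CH2:8][CH2:5]1`, C8-C5 and N3-C1 are the new bonds, C8-N2 drops to a single bond, and C5-C1 drops to a single bond. The step drawn here, read from left to right, is a 1,3-dipolar cycloaddition of an azomethine imine to an alkene. One molecule on the left, `[CH2:8]=[N+:2](C)[N-:3]C(C)=O`, is an open chain of three atoms, C8, N2 and N3. Its C8 is a methylene end, doubly bonded to N2. The central N2 carries a methyl group and the formal positive charge. The N3 at the other end, singly bonded to N2, carries an acetyl group and the formal negative charge. The other molecule, `[CH2:5]=[CH:1]C(=O)OC`, is methyl acrylate. In its alkene unit, C5 is a methylene end, and C1 carries one hydrogen and the methoxycarbonyl group. The right side holds a single molecule, `COC(=O)[C@H:1]1[CH2:5][CH2:8][N:2](C)[N:3]1C(C)=O`, built on a five-membered ring that runs through C1, N3, N2, C8 and C5. This product has no formal charges. Its two nitrogens are neighbours in the ring: N3 bears the acetyl group and N2 the methyl group. C8 and C5 are now adjacent methylene groups of the ring. C1, bonded to N3 and C5, bears the methoxycarbonyl group and is a stereocentre, drawn with one configuration. By reaction energy is meant the difference between the separate, relaxed molecules of the two sides; the comparison is of electronic energies in the gas phase; both levels are run on one set of geometries, from B3LYP-D3(BJ)/def2-SVP. For this step the calculation gives a reaction energy of -47.7 kcal/mol at B3LYP-D3(BJ)/def2-SVP and of -49.4 kcal/mol at ωB97M-V/def2-TZVP: the reaction energy shifts by -1.7 kcal/mol. Within the class, over 238 counted steps, the same change of level shifts the reaction energy by -1.9 kcal/mol in the median, by -2.9 kcal/mol to -0.7 kcal/mol in eight of ten; this step, one of those counted, lies inside that span. With a further step of this class in hand, take 1.9 kcal/mol off its reaction energy at B3LYP-D3(BJ)/def2-SVP to estimate the one at ωB97M-V/def2-TZVP, with a margin of 1.2 kcal/mol (how far the span above reaches from its median); that margin is on the change of level alone. For this step the rule yields -47.7 kcal/mol less 1.9 kcal/mol, that is -49.6 kcal/mol, where ωB97M-V/def2-TZVP gives -49.4 kcal/mol, 0.2 kcal/mol away, inside the margin.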